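Notes to self on the four-way fork for this cycloaddition. Start with what the drawings show. The diene is `FC(F)(F)/[CH:6]=[CH:7]/[CH:9]=[CH2:2]`: C6 carries the trifluoromethyl group, C2 is a plain methylene end, and C7 and C9 sit between them. The alkene partner is `N#C/[CH:3]=[CH:5]/Cl`: the cyano group is on C3, the chlorine on C5, and the two lie trans across the double bond.

Every path closes a six-membered ring, and the fork lies in which ends meet. In the two meta paths C2-C3 forms and C6-C5 forms, so the trifluoromethyl carbon ends up next to the chlorine carbon, as in `N#C[C@H:3]1[CH2:2][CH:9]=[CH:7][C@H:6](C(F)(F)F)[C@@H:5]1Cl` (exo meta) and `N#C[C@H:3]1[CH2:2][CH:9]=[CH:7][C@@H:6](C(F)(F)F)[C@@H:5]1Cl` (endo meta). In the two ortho paths C2-C5 forms and C6-C3 forms, so the trifluoromethyl carbon ends up next to the cyano carbon, as in `N#C[C@H:3]1[C@H:6](C(F)(F)F)[CH:7]=[CH:9][CH2:2][C@@H:5]1Cl` (exo ortho) and `N#C[C@@H:3]1[C@@H:5](Cl)[CH2:2][CH:9]=[CH:7][C@@H:6]1C(F)(F)F` (endo ortho). In all four, C9-C7 rises to a double bond, while C2-C9, C7-C6 and C3-C5 each drop to a single bond. Within each pair the products differ only in the configuration at C6.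

Now the view from the structures alone. The forecaster reasoned that the unsubstituted C2 would be the more reactive diene end and that C5 would be the more reactive end of the alkene. Pairing those two is the ortho mode, and the forecaster expected that both ortho paths would come in under both meta paths. It reasoned that the meta mode should suffer from joining the substituted C6 to the chlorine-bearing C5. Within each pair the forecaster thought that endo would beat exo, with the cyano group expected to give a stabilising contact with the diene. The forecaster judged that the exo penalty should be worst in the meta mode.

Conventions before any energy: what follows is electronic energy at ωB97M-V/def2-TZVP on geometries from B3LYP-D3(BJ)/def2-SVP in the gas phase wherever nothing else is named, with each barrier counted from the separated molecules. On the ranking of the four: the blind forecast that the barriers would rise in the order the endo ortho path, the exo ortho path, the endo meta path and the exo meta path stays open: the calculation does not settle it: in rising order of the barrier in electronic energy above the separated molecules at ωB97M-V/def2-TZVP//B3LYP-D3(BJ)/def2-SVP in the gas phase: the exo meta path, 20.7 kcal/mol, and the endo ortho path, 21.3 kcal/mol, and the exo ortho path, 21.3 kcal/mol, and the endo meta path, 21.4 kcal/mol, about the same.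

For the two exo paths, the barrier in electronic energy above the separated molecules at ωB97M-V/def2-TZVP//B3LYP-D3(BJ)/def2-SVP in the gas phase of the exo ortho path and that of the exo meta path lie 0.6 kcal/mol apart, which counts as about the same. The spread over the whole set comes to a range of 0.7 kcal/mol between the lowest and the highest value of the barrier in electronic energy above the separated molecules at ωB97M-V/def2-TZVP//B3LYP-D3(BJ)/def2-SVP in the gas phase in the series. As for a verdict, the exo meta path and the exo ortho path lie too close to name a winner.

Next question: how far along are the new bonds at each saddle point? One more convention: by bond order is meant the Wiberg bond order in the IAO basis, by charge the IAO charge, at B3LYP-D3(BJ)/def2-SVP. Overall, the transition state is early in all four paths. On exo meta, C2-C3 has covered 34% of the way to its product bond order at the transition state of the exo meta path, and C6-C5 has covered 38% of the way to its product bond order. On endo meta, C2-C3 has covered 36% of the way to its product bond order at the transition state of the endo meta path, and C6-C5 has covered 36% of the way to its product bond order; the calculation's own summary is that C6-C5 and C2-C3 are about equally far along at the transition state of the endo meta path. On exo ortho, C2-C5 has covered 42% of the way to its product bond order at the transition state of the exo ortho path, and C6-C3 has covered 30% of the way to its product bond order. On endo ortho, C2-C5 has covered 40% of the way to its product bond order at the transition state of the endo ortho path, and C6-C3 has covered 32% of the way to its product bond order.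

Where does each path land? Exo meta has a reaction energy on the exo meta path of -46.8 kcal/mol in electronic energy between the separate, relaxed molecules of the two sides at ωB97M-V/def2-TZVP//B3LYP-D3(BJ)/def2-SVP in the gas phase. Endo meta has a reaction energy on the endo meta path of -46.0 kcal/mol in electronic energy between the separate, relaxed molecules of the two sides at ωB97M-V/def2-TZVP//B3LYP-D3(BJ)/def2-SVP in the gas phase. Exo ortho has a reaction energy on the exo ortho path of -46.6 kcal/mol in electronic energy between the separate, relaxed molecules of the two sides at ωB97M-V/def2-TZVP//B3LYP-D3(BJ)/def2-SVP in the gas phase. Endo ortho has a reaction energy on the endo ortho path of -47.4 kcal/mol in electronic energy between the separate, relaxed molecules of the two sides at ωB97M-V/def2-TZVP//B3LYP-D3(BJ)/def2-SVP in the gas phase.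

Worth keeping alongside is a second set of four barriers. The optimised exo meta saddle point corresponds to a 13.9 kcal/mol barrier in electronic energy above the separated molecules at B3LYP-D3(BJ)/def2-SVP in the gas phase on the exo meta path. Endo meta shows a 14.8 kcal/mol barrier in electronic energy above the separated molecules at B3LYP-D3(BJ)/def2-SVP in the gas phase on the endo meta path. Exo ortho shows a 14.4 kcal/mol barrier in electronic energy above the separated molecules at B3LYP-D3(BJ)/def2-SVP in the gas phase on the exo ortho path. Endo ortho comes to a 14.3 kcal/mol barrier in electronic energy above the separated molecules at B3LYP-D3(BJ)/def2-SVP in the gas phase on the endo ortho path.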